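`CO[C:9]1=[CH:2][CH:7]=[CH:5][CH2:10][S:6](=O)(=O)[CH2:1]1>>CO[C:9](/[CH:2]=[CH:7]\[CH:5]=[CH2:10])=[CH2:1].O=[S:6]=O`

`O=[S:6]1(=O)[CH2:10][CH:5]=[CH:7][CH:2]=[C:9](Cl)[CH2:1]1>>O=[S:6]=O.Cl[C:9](/[CH:2]=[CH:7]\[CH:5]=[CH2:10])=[CH2:1]`

Read from left to right, both reactions drawn here are of one class: each is a cheletropic loss of sulfur dioxide from a 2,7-dihydrothiepine 1,1-dioxide to a hexa-1,3,5-triene whose middle double bond is cis along the chain.

One group separates the two starting materials: the methoxy member carries a methoxy group on C9, and the chloro member carries a chloro group on that same atom. The rest of the skeleton is identical. Each molecule is a seven-membered ring of six carbons and one sulfur. S6 bears two oxygens and is bonded to two methylene carbons, C1 and C10. Going round from C10, the ring runs through C5, C7, C2 and C9 to C1, with double bonds at C5-C7 and C2-C9.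

In both reactions two bonds break, C10-S6 and C1-S6, and the sulfur leaves with its two oxygens. C10-C5, C7-C2 and C9-C1 each rise to a double bond. C5-C7 and C2-C9 each drop to a single bond. The varied group stands on C9, an atom that keeps both its carbon neighbours and stands next to C1, which loses its bond to S6. Each reaction gives sulfur dioxide and an open chain of six carbons, in the order C1, C9, C2, C7, C5, C10, with C1 and C10 as methylene ends. C9 is the second carbon of that chain and still carries the varied group.

No lower barrier is named where the two lie within 1.0 kcal/mol; a barrier means, for both members, the height above the reactant at its lowest located minimum; the kind of energy and the level stay the same throughout: electronic energy, at B3LYP-D3(BJ)/def2-SVP; each structure is the one optimised in the gas phase, with the solvent model added by a single-point calculation. The methoxy member comes to a barrier of 17.4 kcal/mol in the gas phase, the chloro member to one of 19.6 kcal/mol, a gap of 2.2 kcal/mol with the methoxy member as the lower. In a conductor-like polarizable continuum model of acetonitrile the calculation gives 17.7 kcal/mol for the methoxy member and 20.4 kcal/mol for the chloro member: the two lie 2.7 kcal/mol apart, and the methoxy member has the lower barrier. The barriers move by +0.3 kcal/mol for the methoxy member and by +0.8 kcal/mol for the chloro member between the gas phase and the conductor-like model of acetonitrile; the gap between the two, counted as the chloro member's barrier less the methoxy member's, changes from +2.2 kcal/mol to +2.7 kcal/mol, by 0.5 kcal/mol. Taking the counted pairs of the class together, 128 pairs of 92 reactions, the median size of a barrier's move is 1.2 kcal/mol, that of a gap's move 0.3 kcal/mol; 0.6 kcal/mol or less is the move of eight gaps in ten; taken over the 67 pairs whose gap is called in the gas phase: the same order in the conductor-like model of acetonitrile in 61, the other order in none, too close to call in 6; this pair is one of those counted. Should a further pair of this class come up, carry the gap over from the gas phase to the conductor-like model of acetonitrile unchanged and allow 0.6 kcal/mol, which covers eight cases of ten; the barriers themselves move at least twice as far: 1.2 kcal/mol in the median against 0.3 kcal/mol; these numbers leave aside how near the continuum model comes to the truth. For this pair the gap's move is 0.5 kcal/mol: within the 0.6 kcal/mol that covers eight cases of ten; and the order stands: the lower barrier is the methoxy member's in the gas phase and in the conductor-like model of acetonitrile.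

How often such an estimate holds was counted on some computed cases of the class; for further cases it may hold less often.

Outside that comparison, on the same geometries, the more reliable ωB97M-V/def2-TZVP gives gas-phase barriers of 34.6 kcal/mol for the methoxy member and 36.2 kcal/mol for the chloro member.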